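In `C1COC([C:4](/[CH:9]=[CH:2]/COC[CH:1]=[CH2:5])=[CH2:8])O1`, which gives `C1COC([C:4]2=[CH:9][C@@H:2]3COC[C@@H:1]3[CH2:5][CH2:8]2)O1`, C4 carries a five-membered ring with two oxygen atoms, attached through the ring carbon that lies between those oxygens. C8 and C5 are methylene ends. C2 and C1 stand at the two ends of a tether of three atoms: a methylene group, an oxygen atom and a second methylene group.

As drawn, from left to right, this step is an intramolecular Diels-Alder reaction.

What is the molecule on the left? It is an open chain with the oxygen ring at one end. The diene runs through C8, C4, C9 and C2, with one double bond between C8 and C4 and another between C9 and C2. The tether leads from C2 to the remaining double bond, between C1 and C5.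

Which bonds are new on the right? C2-C1 forms and C8-C5 forms. These two new bonds close a six-membered carbon ring of C4, C9, C2, C1, C5 and C8.

Which bonds are gone? No pair of atoms bonded on the left is parted on the right. C2-C9 drops to a single bond, C4-C8 drops to a single bond, C1-C5 drops to a single bond, and C9-C4 rises to a double bond.

What is the molecule on the right? It is a bicycle: the new carbon ring shares C2 and C1 with a five-membered ring closed through the tether.

Electronic energies in the gas phase are used throughout; the geometries come from B3LYP-D3(BJ)/def2-SVP and stay the same at both levels; by reaction energy is meant the difference between the reactant and the product, each at its lowest located minimum.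

From B3LYP-D3(BJ)/def2-SVP to ωB97M-V/def2-TZVP this step's reaction energy goes from -39.2 kcal/mol to -42.1 kcal/mol: a shift of -2.9 kcal/mol.

For this class (360 counted steps), shifts run from -4.9 kcal/mol to -2.0 kcal/mol in eight cases of ten, with a median of -3.7 kcal/mol; among those counted, this step lies inside that span.

With a further step of this class in hand, the class's rule gives its reaction energy at ωB97M-V/def2-TZVP as the one at B3LYP-D3(BJ)/def2-SVP less 3.7 kcal/mol, give or take 1.7 kcal/mol, that span's farthest reach from its median; it is the shift's spread that the margin measures: how near either level comes to the true value is another matter.

Worked on this step, -39.2 kcal/mol less 3.7 kcal/mol makes -42.9 kcal/mol; at ωB97M-V/def2-TZVP the calculation gives -42.1 kcal/mol; the difference, 0.8 kcal/mol, is inside the margin.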